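The bonds to make and break can be read by their atom labels from the drawing: `C[Si](C)(C)[CH:9]=[N+:1]=[N-:3].C[C:5]1=[CH:8]C(=O)OC1=O>>C[Si](C)(C)[C@@H:9]1[N:1]=[N:3][C@@H:8]2C(=O)OC(=O)[C@:5]12C`. As drawn, from left to right, this step is a 1,3-dipolar cycloaddition of a diazo compound to an alkene.

Two bonds form: C9-C5 and N3-C8. No bond is broken outright. C9-N1 drops to a single bond, and C5-C8 drops to a single bond.

The left side holds two molecules. The diazo compound is a chain of three atoms, C9, N1 and N3, with a double bond from C9 to N1 and another from N1 to N3. As drawn, N1 carries the plus charge and N3 the minus charge. C9 bears one hydrogen and a trimethylsilyl group. The alkene is a cyclic anhydride: a five-membered ring of C5, C8, two carbonyl carbons and one oxygen, with its carbon-carbon double bond between C5 and C8. C5 carries a methyl group, C8 carries one hydrogen, and each of the two is bonded to one carbonyl carbon.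

The right side holds one molecule with two five-membered rings that share C5-C8. The new ring is made of C9, N1, N3, C8 and C5, with N1 and N3 doubly bonded and free of formal charge. The silicon-bearing C9 is bonded to the methyl-bearing C5, and N3 is bonded to the hydrogen-bearing C8. C5 now has four carbon neighbours: the methyl carbon, a carbonyl carbon, C8 and C9. The product is drawn with a defined configuration at C9, C8 and C5.

Electronic energies in the gas phase are used throughout; each reaction energy is taken between the separate, relaxed molecules of the two sides; the geometries come from B3LYP-D3(BJ)/def2-SVP and stay the same at both levels. The reaction energy of this step is -21.0 kcal/mol at M06-2X/def2-TZVP, -26.1 kcal/mol at ωB97M-V/def2-TZVP: a shift of -5.1 kcal/mol. Over 719 counted steps of this class, the shift has a median of -4.3 kcal/mol, eight of ten from -4.9 kcal/mol to -3.6 kcal/mol; among those counted, this step lies under that span. On a further step of the class, take 4.3 kcal/mol off its reaction energy at M06-2X/def2-TZVP to estimate the one at ωB97M-V/def2-TZVP; the margin is 0.7 kcal/mol, that span's farthest reach from its median; it is the shift's spread that the margin measures: how near either level comes to the true value is another matter. On this step: -21.0 kcal/mol less 4.3 kcal/mol gives -25.3 kcal/mol, against -26.1 kcal/mol at ωB97M-V/def2-TZVP, 0.8 kcal/mol away, outside the margin.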